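Before any energy, what do the structures themselves say? They are these: `CC[N+:8](=[CH2:9])[O-:1].CCN=[C:4]=[S:5]>>CC/N=[C:4]1/[CH2:9][N:8](CC)[O:1][S:5]1`. On the left, N8 carries an ethyl group, O1 and the methylene carbon C9; N8 bears the positive formal charge and O1 the negative one. In the second molecule, an ethyl group sits on the nitrogen next to C4, and C4 stands between that nitrogen and S5. On the right, C9-C4 forms and O1-S5 forms, C9-N8 drops to a single bond and C4-S5 drops to a single bond. The atoms C4, C9, N8, O1 and S5 make a ring of five, and the nitrogen with its ethyl group stands outside that ring, double-bonded to C4.

The step drawn here, read from left to right, is a 1,3-dipolar cycloaddition of a nitrone to an isothiocyanate. This way round at the carbon-sulfur double bond is one of several ways in which these two partners could add: at either double bond of the isothiocyanate group, and either way round at each; calculation alone does not settle which way such partners take in an experiment.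

What has to be known before an energy means anything? Its level, and where the structures came from. The saddle point and the minima on both sides were optimised at B3LYP-D3(BJ)/def2-SVP, and every other level named here is a single point on those structures. Here the level is B3LYP-D3(BJ)/def2-SVP in the gas phase, energies are told in electronic energy and a barrier is measured from the separated molecules, save where something else is named.

What height does the geometry's own level give, and what reaction energy? The calculation gives a barrier of 14.8 kcal/mol in electronic energy above the separated molecules at B3LYP-D3(BJ)/def2-SVP in the gas phase. Beside that barrier stands a reaction energy that comes to 0.0 kcal/mol in electronic energy between the separate, relaxed molecules of the two sides at B3LYP-D3(BJ)/def2-SVP in the gas phase.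

What comes of changing the basis set and keeping the functional? These structures carry a barrier of 13.4 kcal/mol in electronic energy above the separated molecules at B3LYP-D3(BJ)/6-31G(d)//B3LYP-D3(BJ)/def2-SVP in the gas phase. With it comes a reaction energy that comes to -3.0 kcal/mol in electronic energy between the separate, relaxed molecules of the two sides at B3LYP-D3(BJ)/6-31G(d)//B3LYP-D3(BJ)/def2-SVP in the gas phase. With B3LYP-D3(BJ)/def2-SVP as the reference, B3LYP-D3(BJ)/6-31G(d)//B3LYP-D3(BJ)/def2-SVP gives a barrier, counted from the separated molecules, that is 1.4 kcal/mol lower, in electronic energy in the gas phase.

And a new functional, on the basis set of the geometry? Here the step has a barrier of 13.6 kcal/mol in electronic energy above the separated molecules at PBE0-D3(BJ)/def2-SVP//B3LYP-D3(BJ)/def2-SVP in the gas phase. The two sides stand at a reaction energy that comes to -4.7 kcal/mol in electronic energy between the separate, relaxed molecules of the two sides at PBE0-D3(BJ)/def2-SVP//B3LYP-D3(BJ)/def2-SVP in the gas phase. With B3LYP-D3(BJ)/def2-SVP as the reference, PBE0-D3(BJ)/def2-SVP//B3LYP-D3(BJ)/def2-SVP gives a barrier, counted from the separated molecules, that is 1.2 kcal/mol lower, in electronic energy in the gas phase.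

What happens when that functional moves to a second basis set? On the same geometries the step shows a barrier of 16.9 kcal/mol in electronic energy above the separated molecules at PBE0-D3(BJ)/def2-TZVP//B3LYP-D3(BJ)/def2-SVP in the gas phase. Next to it stands a reaction energy that comes to -4.3 kcal/mol in electronic energy between the separate, relaxed molecules of the two sides at PBE0-D3(BJ)/def2-TZVP//B3LYP-D3(BJ)/def2-SVP in the gas phase. With B3LYP-D3(BJ)/def2-SVP as the reference, PBE0-D3(BJ)/def2-TZVP//B3LYP-D3(BJ)/def2-SVP gives a barrier, counted from the separated molecules, that is 2.1 kcal/mol higher, in electronic energy in the gas phase.

Two levels remain, each a new functional on that second basis set, and each must be asked the same two questions. The first of them brings a barrier of 21.2 kcal/mol in electronic energy above the separated molecules at M06-2X/def2-TZVP//B3LYP-D3(BJ)/def2-SVP in the gas phase. Its energy for the whole step is a reaction energy that comes to -2.2 kcal/mol in electronic energy between the separate, relaxed molecules of the two sides at M06-2X/def2-TZVP//B3LYP-D3(BJ)/def2-SVP in the gas phase. With B3LYP-D3(BJ)/def2-SVP as the reference, M06-2X/def2-TZVP//B3LYP-D3(BJ)/def2-SVP gives a barrier, counted from the separated molecules, that is 6.4 kcal/mol higher, in electronic energy in the gas phase.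

What does the remaining level say? The calculation there arrives at a barrier of 22.1 kcal/mol in electronic energy above the separated molecules at ωB97X-D/def2-TZVP//B3LYP-D3(BJ)/def2-SVP in the gas phase. For the whole step it has a reaction energy that comes to 0.5 kcal/mol in electronic energy between the separate, relaxed molecules of the two sides at ωB97X-D/def2-TZVP//B3LYP-D3(BJ)/def2-SVP in the gas phase. With B3LYP-D3(BJ)/def2-SVP as the reference, ωB97X-D/def2-TZVP//B3LYP-D3(BJ)/def2-SVP gives a barrier, counted from the separated molecules, that is 7.3 kcal/mol higher, in electronic energy in the gas phase.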